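`C[C@@H:2]1[S:7][CH:1]=[C:9]1c1ccccn1`

The reactant holds a four-membered ring with one sulfur atom in it. C2 carries a methyl group and a hydrogen, and it is bonded to S7 and C9. C9 carries a pyridine ring, joined through the carbon next to the ring nitrogen, and C1 carries a hydrogen. S7 links C1 to C2.

What happens to these atoms? The step as drawn is `C[C@@H:2]1[S:7][CH:1]=[C:9]1c1ccccn1>>C/[CH:2]=[C:9](\c1ccccn1)[CH:1]=[S:7]`.

The step drawn here, read from left to right, is a four-electron ring opening of a 2H-thiete.

Reading the two sides against each other, S7-C2 breaks and the ring opens. S7-C1 rises to a double bond, and C9-C2 rises to a double bond. C1-C9 drops to a single bond. The methyl group stays on C2, and the pyridine ring stays on C9.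

How high is the barrier of this opening? One saddle point can carry several correct numbers, so the convention has to be settled before any of them. What follows is electronic energy at ωB97M-V/def2-TZVP on geometries from B3LYP-D3(BJ)/def2-SVP in the gas phase, with each barrier counted from the reactant at its lowest located minimum, wherever nothing else is named. For this opening, the calculation finds a barrier of 27.8 kcal/mol in electronic energy above the reactant at its lowest located minimum at ωB97M-V/def2-TZVP//B3LYP-D3(BJ)/def2-SVP in the gas phase.

Does that number belong to the structures alone, or also to the method that evaluates them? The geometries can stay fixed while the method is exchanged. Level after level on the same structures (the saddle point and the minima on both sides, from B3LYP-D3(BJ)/def2-SVP), the barrier in electronic energy above the reactant at its lowest located minimum in the gas phase reads 21.9 kcal/mol at B3LYP-D3(BJ)/def2-SVP, 26.9 kcal/mol at M06-2X/6-311+G(d,p), 25.9 kcal/mol at PBE0-D3(BJ)/def2-SVP, 26.4 kcal/mol at PBE0-D3(BJ)/def2-TZVP and 27.8 kcal/mol at ωB97M-V/def2-TZVP.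

How far does each of these stand from the method that supplied the geometries? Three comparisons answer that, taken one at a time. To begin with, set against B3LYP-D3(BJ)/def2-SVP, M06-2X/6-311+G(d,p)//B3LYP-D3(BJ)/def2-SVP raises the barrier, counted from the reactant at its lowest located minimum, by 5.0 kcal/mol; both barriers are in electronic energy in the gas phase. Next, set against B3LYP-D3(BJ)/def2-SVP, PBE0-D3(BJ)/def2-SVP//B3LYP-D3(BJ)/def2-SVP raises the barrier, counted from the reactant at its lowest located minimum, by 4.0 kcal/mol; both barriers are in electronic energy in the gas phase. Finally, set against B3LYP-D3(BJ)/def2-SVP, PBE0-D3(BJ)/def2-TZVP//B3LYP-D3(BJ)/def2-SVP raises the barrier, counted from the reactant at its lowest located minimum, by 4.5 kcal/mol; both barriers are in electronic energy in the gas phase.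

Where does the step lead? The path ends at the open chain `C/C=C(/C=S)c1ccccn1`, and the last question concerns its energy against the ring.

The opening has a reaction energy of 3.4 kcal/mol in electronic energy between the minima at the two ends of the path at ωB97M-V/def2-TZVP//B3LYP-D3(BJ)/def2-SVP in the gas phase.

The same path shows a reaction energy of -0.7 kcal/mol in electronic energy between the minima at the two ends of the path at B3LYP-D3(BJ)/def2-SVP in the gas phase.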